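In `C/[N+:9]([O-:5])=[CH:6]/C1CC1.C[C:2](C(F)F)=[CH2:7]>>C[N:9]1[O:5][CH2:7][C@:2](C)(C(F)F)[C@H:6]1C1CC1`, two new bonds have to be made, C6-C2 and O5-C7. No bond is drawn as broken outright: C6-N9 drops to a single bond, and C2-C7 drops to a single bond. The step drawn here, read from left to right, is a 1,3-dipolar cycloaddition of a nitrone to an alkene. In the nitrone `C/[N+:9]([O-:5])=[CH:6]/C1CC1`, N9 carries a methyl group and the formal positive charge, O5 is bonded to N9 and carries the formal negative charge, and C6 holds one hydrogen and a cyclopropyl group. In the alkene `C[C:2](C(F)F)=[CH2:7]`, C2 carries a methyl group and a difluoromethyl group, and C7 is a methylene end. Each molecule brings two reacting ends: O5 and C6 on the nitrone, joined through N9, and C7 and C2 on the alkene. The drawn pairing joins O5 to C7 and C6 to C2, so C2 ends up bonded to four carbons. The product `C[N:9]1[O:5][CH2:7][C@:2](C)(C(F)F)[C@H:6]1C1CC1` contains a five-membered ring made of one nitrogen, one oxygen and three carbons. Around that ring the atoms run N9, O5, C7, C2, C6 and back to N9. Two stereocentres, C2 and C6, are drawn with a defined configuration in the product. The methyl group on N9 and the cyclopropyl group on C6 remain on those atoms in the product. The transition state of this path is the exo one, with the methyl group on the alkene as the reference group, and its reacting atoms form a ring of five atoms.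

In what follows, energies are given in electronic energy at B3LYP-D3(BJ)/def2-SVP in the gas phase and a barrier is counted from the complex of the two partners, unless something else is named. Likewise, the bond orders are of Wiberg's kind, in the IAO basis. The atom pairs to watch are C6 with C2 and O5 with C7, the two ends of each new bond. The point at 2% of the stretch of the path in which the bonds change has an electronic energy at B3LYP-D3(BJ)/def2-SVP in the gas phase of 8.3 kcal/mol above the complex of the two partners, with 2.86 Å for C6-C2 (bond order 0.04), 2.52 Å for O5-C7 (0.07). Where does the transition state lie? The transition state lies at 54% of the stretch of the path in which the bonds change. How high does it stand? The calculation gives a barrier of 21.4 kcal/mol at B3LYP-D3(BJ)/def2-SVP in the gas phase, in electronic energy, above the complex of the two partners. Right beside it comes a barrier of 23.8 kcal/mol at ωB97M-V/def2-TZVP//B3LYP-D3(BJ)/def2-SVP in the gas phase, in electronic energy, above the complex of the two partners. How far have the two forming bonds come at the transition state? The two forming bonds have made 41% of their change in bond order at the transition state, on average: by that measure (under 40% early, over 60% late) it is central; where it lies on the way, in per cent of the stretch, is another measure. The path has a single stage. C6-C2 and O5-C7 remain the bonds to look at. The point at 74% of the stretch of the path in which the bonds change has an electronic energy at B3LYP-D3(BJ)/def2-SVP in the gas phase of 14.3 kcal/mol above the complex of the two partners, with 2.00 Å for C6-C2 (bond order 0.66), 1.75 Å for O5-C7 (0.72). From the point at 74% of that stretch the energy has 33.7 kcal/mol yet to fall to the minimum at the product end of the path. The step comes out with a reaction energy of -19.4 kcal/mol at B3LYP-D3(BJ)/def2-SVP in the gas phase, in electronic energy, between the minima at the two ends of the path.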